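Here is what the forecaster saw: `COC(=O)[c:5]1[n:7][n:8][n:9](-c2ccoc2)[n:1]1>>COC(=O)[C:5]#[N+:1][N-:9]c1ccoc1.[N:7]#[N:8]`. The forecaster thought of a five-membered ring opening at two bonds. The step drawn here, read from left to right, is a loss of dinitrogen from a 2,5-disubstituted tetrazole to a nitrile imine.

I read the ring atom by atom. C5 is joined to N7, N7 to N8, N8 to N9, N9 to N1, and N1 back to C5. C5 carries the ester group. N9 carries the furyl ring. Two bonds break, C5-N7 and N9-N8. That frees N7 and N8 as dinitrogen. C5, N1 and N9 stay joined as a chain, with a formal plus on N1 and a formal minus on N9. I commit to that bookkeeping before I go on.

Now the forecaster's reasoning, one item at a time. The forecaster judged the loss of the intact ring to be the main cost of the step. It reasoned that two bonds breaking at once would get little bonding back until the triple bond of dinitrogen was well formed. The forecaster expected the ester to stabilise the developing nitrile-imine carbon. It expected the furyl ring to delocalise the charge on the N9 end. Both groups should trim the barrier slightly below that of an unsubstituted ring. The forecaster guessed a value for the barrier from these costs and gains.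

The geometry comes next. Both breaking bonds should be stretched well past their lengths in the ring. The forecaster expected C5-N7 to be the longer of the two because the carbon end would reorganise toward a nitrile and the ester would pull electron density that way. N9-N8 should trail it slightly. The forecaster concluded that the transition state would be late, with both bonds stretched and the dinitrogen unit largely formed.

I move to the calculation. What follows is electronic energy at B3LYP-D3(BJ)/def2-SVP in the gas phase wherever nothing else is named, with each barrier counted from the minimum at the reactant end of the path.

I begin with the two ends of the path. The step carries a reaction energy in electronic energy between the minima at the two ends of the path at B3LYP-D3(BJ)/def2-SVP in the gas phase that comes to 14.6 kcal/mol.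

Between those ends I look for the saddle. The optimised structure has a single imaginary frequency of 430i cm-1. The path runs in two stages through a single transition state, with no minimum between them.

How high is the climb? I take the other methods in turn. One gives a 44.0 kcal/mol barrier in electronic energy above the minimum at the reactant end of the path at ωB97X-D/def2-TZVP//B3LYP-D3(BJ)/def2-SVP in the gas phase. Another gives a 42.6 kcal/mol barrier in electronic energy above the minimum at the reactant end of the path at M06-2X/def2-TZVP//B3LYP-D3(BJ)/def2-SVP in the gas phase. A third gives a 42.3 kcal/mol barrier in electronic energy above the minimum at the reactant end of the path at M06-2X/6-311+G(d,p)//B3LYP-D3(BJ)/def2-SVP in the gas phase. Now I go to the figure that gets judged. The calculation puts the step at a 35.3 kcal/mol barrier in electronic energy above the minimum at the reactant end of the path at B3LYP-D3(BJ)/def2-SVP in the gas phase. The blind forecast of 39.0 kcal/mol for the barrier in electronic energy above the minimum at the reactant end of the path at B3LYP-D3(BJ)/def2-SVP in the gas phase came out 3.7 kcal/mol too high.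

One more check on the climb concerns a continuum medium. Going from the gas phase to the SMD (solvation model based on density) continuum model of acetonitrile at B3LYP-D3(BJ)/def2-SVP, in electronic energy, raises the barrier, counted from the reactant at its lowest located minimum, by 4.6 kcal/mol.

Now I go back to the ring bonds. I start with the bond to carbon. The ring begins with C5-N7 at 1.36 Å at the reactant end of the path, and the saddle point has C5-N7 at 1.79 Å at the transition state. The forecast of 2.00 Å for C5-N7 came out 0.21 Å too long.

Then comes the bond between the two nitrogens. The ring begins with N9-N8 at 1.34 Å at the reactant end of the path, and the saddle point has N9-N8 at 2.38 Å at the transition state. The forecast of 1.90 Å for N9-N8 came out 0.48 Å too short.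

I look at the motion itself. In the mode that crosses the saddle, C5-N7 makes up 95% of the stretching of the two breaking bonds in the imaginary mode.

Lengths are one measure, and I want a second. The bond orders are of Wiberg's kind, in the IAO basis and the charges are IAO charges. The saddle point carries a bond order of 0.49 for C5-N7 at the transition state and a bond order of 0.20 for N9-N8. The departing pair has a bond order of 2.65 for N8-N7. The chain that stays has a bond order of 1.77 for C5-N1.

How far has each breaking bond come? C5-N7 has covered 63% of the way to its product bond order. N9-N8 has covered 84% of the way to its product bond order. The two breaking bonds have made 74% of their change in bond order on average. The blind forecast that the transition state would be late holds: the saddle point is late.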